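`[Pd+:1](<-[OH:4][B-:6](O)([c:2]1cccs1)O)([c:5]1c(nn(C(=O)c2ccc(cc2)NC(=O)Nc2ccccc2)c1C)C)<-[P:3](C(C)(C)C)(C(C)(C)C)C(C)(C)C`

Next to Pd1 sit P3, O4 and C5, and the whole step reads: `[Pd+:1](<-[OH:4][B-:6](O)([c:2]1cccs1)O)([c:5]1c(nn(C(=O)c2ccc(cc2)NC(=O)Nc2ccccc2)c1C)C)<-[P:3](C(C)(C)C)(C(C)(C)C)C(C)(C)C>>[Pd:1](<-[P:3](C(C)(C)C)(C(C)(C)C)C(C)(C)C)(<-[OH:4][B:6](O)O)([c:2]1sccc1)[c:5]1c(nn(c1C)C(c1ccc(NC(Nc2ccccc2)=O)cc1)=O)C`. P3 belongs to tri-tert-butylphosphine. Behind structures and energies stands OrbMol v2, which is a neural network potential. C5 belongs to a pyrazole ring and is flanked by ring carbons that each bear a methyl group. A ring nitrogen of that pyrazole carries a benzoyl group, and the benzene ring of this group holds, opposite its carbonyl, a urea whose other nitrogen bears a phenyl ring. O4 is a hydroxyl oxygen that gives its electrons to Pd1 and is also bonded to B6. Besides O4, B6 holds further hydroxyl groups and C2 of a thiophene ring. The start is drawn with a positive charge on palladium and a negative charge on boron, and the end is drawn with neither charge. The drawing shows a transmetalation from boron to palladium. The thiophene ring is the group in motion, and the arrow from O4 to Pd1 remains in the end form. Pd1-C2 forms and C2-B6 breaks. Does C2 already touch the metal before the transfer begins? Where does it settle among the groups on Pd1? The drawing leaves it out, but C2 bridges B6 and Pd1 from the start. At the saddle point the four atoms on Pd1 pair off, C2 across from P3 and O4 across from C5. The potential imitates ωB97M-V in def2-TZVPD. The transfer is read first on the moving carbon. Pd1-C2 is 2.34 Å in the form it leaves, 2.14 Å at the saddle point and 2.02 Å in the form it reaches. C2-B6 runs from 1.65 Å in the form it leaves to 2.00 Å at the saddle. Boron follows. The sum of the three oxygen-boron-oxygen angles at B6 reads 343° in the transition structure, against 331° in the form it leaves and 360° in the form it reaches. The remaining groups on palladium complete the picture. In the form it leaves Pd1-P3 is 2.35 Å, at the saddle point 2.39 Å, in the form it reaches 2.47 Å. In the form it leaves Pd1-O4 is 2.16 Å, at the saddle point 2.21 Å. Pd1-C5 runs from 1.96 Å through 1.97 Å at the saddle to 1.97 Å. The angle P3-Pd1-C2 is 176° at the saddle point and 173° in the form it reaches. Gas-phase electronic energy is meant, measured from the first minimum. The path crosses a barrier of 8.4 kcal/mol. The path was followed from one initial conformer. The second minimum sits 5.0 kcal/mol below the first, leaving 13.4 kcal/mol for the reverse step. No further arrangement of the groups round palladium was computed.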